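`O=[S@:8](C(F)F)[O:2][CH2:3][CH:7]=[CH2:1]`

C1-S8 has to be made and C3-O2 has to be broken in `O=[S@:8](C(F)F)[O:2][CH2:3][CH:7]=[CH2:1]>>O=[S:8](C(F)F)([CH2:1][CH:7]=[CH2:3])=[O:2]`. As drawn, from left to right, this step is a [2,3] rearrangement of an allyl sulfinate to an allyl sulfone. The left side is the allyl sulfinate: S8 carries a doubly bonded oxygen with no label, a difluoromethyl group and the singly bonded O2, and it is drawn with a defined configuration. O2 links S8 to the allyl chain, where C3 is a methylene carbon bonded to O2, C7 bears one hydrogen, and C1 is the methylene end of the double bond between C1 and C7. The right side is the allyl sulfone: S8 carries two doubly bonded oxygens, O2 and the unlabelled one, plus the difluoromethyl group and C1, with no configuration drawn at sulfur. C1-C7 drops to a single bond, C7-C3 rises to a double bond, and O2-S8 rises to a double bond. C3 is now the methylene end of the chain. At the transition state S8, O2, C3, C7 and C1 form a ring of five atoms. All energies are electronic energies in the gas phase; a reaction energy is the difference between the reactant and the product, each at its lowest located minimum; one set of geometries, optimised at B3LYP-D3(BJ)/def2-SVP, serves both levels. At B3LYP-D3(BJ)/def2-SVP this step's reaction energy is 5.2 kcal/mol; at ωB97M-V/def2-TZVP it is -9.4 kcal/mol: the reaction energy shifts by -14.6 kcal/mol; so the reaction energy changes sign with the level. In this class, with 98 steps counted, shifts run from -15.4 kcal/mol to -13.5 kcal/mol in eight cases of ten, with a median of -14.6 kcal/mol; among those counted, this step lies inside that span. For a further step in this class, take 14.6 kcal/mol off its reaction energy at B3LYP-D3(BJ)/def2-SVP to estimate the one at ωB97M-V/def2-TZVP, give or take 1.1 kcal/mol, as far as that span reaches from the median; the margin tells how well the one level can stand in for the other in this class, not how accurate either is. On this step 5.2 kcal/mol less 14.6 kcal/mol gives -9.4 kcal/mol, which is the value computed at ωB97M-V/def2-TZVP to the tenth; if the 14.6 kcal/mol is left out, the gap comes to 14.6 kcal/mol.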